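I start from the drawing: `C/[N:6]=[CH:1]/[O:3][c:7]1ccc(-c2ccncc2)cn1>>C[N:6]([CH:1]=[O:3])[c:7]1ccc(-c2ccncc2)cn1`. The forecaster thought of an aryl group moving from oxygen to nitrogen. As drawn, from left to right, this step is a Chapman rearrangement. I read the bonds off the two sides. C7-O3 breaks and C7-N6 forms. O3-C1 rises to a double bond and C1-N6 drops to a single bond. N6 carries a methyl group. C7 is a ring carbon next to the ring nitrogen of a pyridine. That ring carries a second pyridyl ring.

Now I follow the forecast step by step. The forecaster pictured N6, C1, O3 and C7 held in one cyclic arrangement. It reasoned that C7 would be bound to O3 and N6 at once. The forecaster pictured a nucleophilic aromatic substitution at C7. N6 would attack the ring carbon and O3 would leave. The ring nitrogen and the pyridyl substituent should draw electron density away. They should also stabilise the negative charge on the ring. The forecaster reasoned that this would lower the barrier compared with a plain phenyl group. The tight cyclic transition state was expected to cost energy. The forecaster judged that the stabilisation of the amide would be absent at the transition state. The forecaster concluded with one figure for the barrier from these two sides.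

The geometry comes next in the forecast. C7 should sit roughly midway between its two partners. Both bonds should be long and partial. The forecaster expected C7-N6 to be the longer one because nitrogen would be the less electronegative partner and the attack would be incomplete. The transition state should therefore be central.

That is the whole forecast. I turn to the calculation now, and I take the energies first. Here the level is ωB97M-V/def2-TZVP//B3LYP-D3(BJ)/def2-SVP in the gas phase, energies are told in electronic energy and a barrier is measured from the minimum at the reactant end of the path, save where something else is named. The step as a whole comes with a -21.1 kcal/mol reaction energy between the minima at the two ends of the path, in electronic energy at ωB97M-V/def2-TZVP//B3LYP-D3(BJ)/def2-SVP in the gas phase. For the climb, the calculation gives a barrier of 39.2 kcal/mol above the minimum at the reactant end of the path, in electronic energy at ωB97M-V/def2-TZVP//B3LYP-D3(BJ)/def2-SVP in the gas phase. The blind forecast of 36.0 kcal/mol for the barrier in electronic energy above the minimum at the reactant end of the path at ωB97M-V/def2-TZVP//B3LYP-D3(BJ)/def2-SVP in the gas phase turned out 3.2 kcal/mol too low.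

Next I go to the saddle point itself. It has a single imaginary frequency of 553i cm-1. I check the nitrogen side. The computed structures have C7-N6 at 1.41 Å at the product end of the path and C7-N6 at 1.82 Å at the transition state. The forecast of 1.95 Å for C7-N6 turned out 0.13 Å too long, which counts as a hit.

Now the oxygen side. The optimised path starts with C7-O3 at 1.38 Å at the reactant end of the path and carries it to C7-O3 at 1.69 Å at the transition state. The forecast of 1.85 Å for C7-O3 turned out 0.16 Å too long.

One question remains: how far have the bonds come? By bond order is meant the Wiberg bond order in the IAO basis, by charge the IAO charge, at B3LYP-D3(BJ)/def2-SVP. Around C1, the structure has O3-C1 with a bond order of 1.30 at the transition state and C1-N6 with a bond order of 1.60. Around C7, it has C7-N6 with a bond order of 0.50 and C7-O3 with a bond order of 0.56. The path runs in one stage, and along the path C7-N6 and C7-O3 change together. The two forming and breaking bonds have made 44% of their change in bond order on average at the transition state. The blind forecast that the transition state would be central holds: this is a central transition state.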